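Question: for the reaction `CS(=O)(=O)[N:7]=[N+:8]=[N-:2].C/[CH:6]=[CH:1]\CC#N>>CS(=O)(=O)[N:7]1[N:8]=[N:2][C@H:1](CC#N)[C@@H:6]1C`, which bonds change, where does the transition state lie, and how high is the barrier?

Answer: two bonds have to be made, N7-C6 and N2-C1, and no bond has to be broken outright as drawn. C6-C1 drops to a single bond, and N7-N8 drops to a single bond; N8-N2 is drawn double on both sides. The azide `CS(=O)(=O)[N:7]=[N+:8]=[N-:2]` is a chain of three nitrogen atoms: N7 carries the methylsulfonyl group, N8 stands in the middle with a formal positive charge, and N2 is the terminal atom with a formal negative charge. The alkene `C/[CH:6]=[CH:1]\CC#N` has its double bond between C6, which carries the methyl group, and C1, which carries the methylene group with the cyano group on it. Joining N7 to C6 and N2 to C1 closes a ring, and the product `CS(=O)(=O)[N:7]1[N:8]=[N:2][C@H:1](CC#N)[C@@H:6]1C` has five atoms in that ring: N7, N8, N2, C1 and C6. In this ring N8 and N2 share the double bond, N7 keeps the methylsulfonyl group, and C1 and C6 each keep one hydrogen and their substituent.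

As drawn, from left to right, this step is a 1,3-dipolar cycloaddition of an azide to an alkene.

Energies and bond orders come in from here on. Unless something else is named, barriers are counted from the complex of the two partners and given in electronic energy, in the gas phase, at B3LYP-D3(BJ)/def2-SVP. The bond orders are of Wiberg's kind, in the IAO basis. The path has a single stage.

Where does the transition state lie? The transition state is reached at 43% of the stretch of the path in which the bonds change. The atoms to look at there are the two pairs that are joining, N7 with C6 and N2 with C1: 43% of the way along the stretch of the path in which the bonds change, the electronic energy at B3LYP-D3(BJ)/def2-SVP in the gas phase lies 19.3 kcal/mol above the complex of the two partners; N7-C6 measures 2.18 Å (bond order 0.29), N2-C1 measures 2.12 Å (0.37).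

How high is the barrier that this point stands for? The calculation finds a barrier that comes to 19.3 kcal/mol in electronic energy above the complex of the two partners at B3LYP-D3(BJ)/def2-SVP in the gas phase. Beside it stands a barrier that comes to 24.5 kcal/mol in electronic energy above the complex of the two partners at ωB97M-V/def2-TZVP//B3LYP-D3(BJ)/def2-SVP in the gas phase.

How far have the two forming bonds come at the transition state? At the transition state the two forming bonds stand, on average, at 35% of their change in bond order; under 40% counts as early and over 60% as late, so it is early; the per cent of the stretch measures something else, the place on the way.

Then the same two pairs again, C6 with N7 and C1 with N2: 74% of the way along the stretch of the path in which the bonds change, the electronic energy at B3LYP-D3(BJ)/def2-SVP in the gas phase lies 8.7 kcal/mol above the complex of the two partners; N7-C6 measures 1.90 Å (bond order 0.63), N2-C1 measures 1.75 Å (0.78).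

From the point at 74% of that stretch the energy has 27.7 kcal/mol yet to fall to the minimum at the product end of the path. The step as a whole has a -19.0 kcal/mol reaction energy in electronic energy between the minima at the two ends of the path at B3LYP-D3(BJ)/def2-SVP in the gas phase.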